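Let us begin with the bonds. In `[H]/[O+:6]=[C-:2]\[CH:5](C(N)=O)[C:9](=C)N` one bond has to be made, C2-C9, a new bond between the carbon that carries the hydroxyl oxygen O6 and the carbon that carries the amino group and the methylene end. One bond, C9-C5, breaks. So the aminovinyl group leaves C5 and arrives on the neighbouring atom C2. What do you get when that is done? You get `C=[C:9](N)/[C:2]([OH:6])=[CH:5]/C(N)=O`, in which C9 is attached to C2. C2-C5 rises to a double bond, and C2-O6 drops to a single bond, so the formal charges drawn on O6 and C2 are gone.

Which atoms take part at the saddle point? C2, C5 and C9 form a three-membered ring there, and O6, the fourth labelled atom, lies outside that ring, at the end of a bond that also changes.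

Now you need a convention for the energies: energies are given in electronic energy at B3LYP-D3(BJ)/def2-SVP in the gas phase, unless something else is named, and a barrier is counted from the minimum at the reactant end of the path. The saddle point and the minima on both sides of it were optimised at B3LYP-D3(BJ)/def2-SVP, and every other level is a single point on those geometries.

Here are the questions to keep open. How high is the barrier for this shift at the geometry's own level? What do the other two levels give for it? What do they give for the reaction energy? Which way does each level move the barrier, and by how much?

Barriers come before anything else. The calculation finds that on the geometries optimised at B3LYP-D3(BJ)/def2-SVP, the saddle point's and those of the minima on both sides, the barrier in electronic energy above the minimum at the reactant end of the path in the gas phase comes to 33.6 kcal/mol at B3LYP-D3(BJ)/def2-SVP, 32.9 kcal/mol at B3LYP/def2-SVP and 34.9 kcal/mol at ωB97M-V/def2-TZVP.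

Now turn to the two ends of the path. At the geometry's own level you have a reaction energy of -55.3 kcal/mol in electronic energy between the minima at the two ends of the path at B3LYP-D3(BJ)/def2-SVP in the gas phase. The same functional with its correction term left off gives a reaction energy of -56.7 kcal/mol in electronic energy between the minima at the two ends of the path at B3LYP/def2-SVP//B3LYP-D3(BJ)/def2-SVP in the gas phase. The third level yields a reaction energy of -51.5 kcal/mol in electronic energy between the minima at the two ends of the path at ωB97M-V/def2-TZVP//B3LYP-D3(BJ)/def2-SVP in the gas phase.

Only the shifts remain, in the same order of levels. Set against B3LYP-D3(BJ)/def2-SVP, B3LYP/def2-SVP//B3LYP-D3(BJ)/def2-SVP moves the barrier, counted from the minimum at the reactant end of the path, by 0.6 kcal/mol, which counts as about the same, both in electronic energy in the gas phase. Set against B3LYP-D3(BJ)/def2-SVP, ωB97M-V/def2-TZVP//B3LYP-D3(BJ)/def2-SVP raises the barrier, counted from the minimum at the reactant end of the path, by 1.3 kcal/mol, both in electronic energy in the gas phase.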